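`C/[N+:4]([CH2-:5])=[CH:8]\C#N.CC(=O)O[CH:6]=[CH2:3]`

A cyano group sits on C8 and the oxygen of an acetate group on C6 in the reaction as drawn, `C/[N+:4]([CH2-:5])=[CH:8]\C#N.CC(=O)O[CH:6]=[CH2:3]>>CC(=O)O[C@@H:6]1[CH2:5][N:4](C)[C@@H:8](C#N)[CH2:3]1`. As drawn, from left to right, this step is a 1,3-dipolar cycloaddition of an azomethine ylide to an alkene. The ylide `[CH2-:5]/[N+:4](C)=[CH:8]/C#N` is a chain of three atoms, C5, N4 and C8. Its middle atom N4 bears the formal positive charge and a methyl group, and it is joined to C8 by a double bond. The end atom C5 is a methylene carbon with the formal negative charge. The other end, C8, carries one hydrogen and the cyano group, whose carbon is bonded directly to C8. The alkene `[CH2:3]=[CH:6]OC(C)=O` is vinyl acetate: C3 is a terminal methylene carbon with two hydrogens, and C6 carries one hydrogen and the ester oxygen. That oxygen links C6 to the carbonyl carbon, which bears a methyl group. Two bonds form in the same step: C8-C3 joins the cyano-bearing end of the ylide to the methylene end of the alkene, and C5-C6 joins the methylene end of the ylide to the oxygen-bearing alkene carbon. C3-C6 and N4-C8 each drop to a single bond. The transition state of this step has the exo shape. The product `CC(=O)O[C@H:6]1[CH2:3][C@H:8](C#N)[N:4](C)[CH2:5]1` holds a new five-membered ring of N4, C5, C6, C3 and C8, in which N4 is a neutral amine bearing the methyl group, C8 bears the cyano group and C6 the acetate group. Barriers from the complex of the two partners, in electronic energy, in the gas phase, on geometries optimised at B3LYP-D3(BJ)/def2-SVP. From the separated molecules this step's barrier at B3LYP/def2-SVP reads 7.0 kcal/mol; they first bind to a complex 0.6 kcal/mol below them, and from that complex the barriers here are counted. Keep basis-set superposition in mind: with a double-zeta basis, partners that sit close use each other's basis functions, so the complex and the saddle point both come out a few kcal/mol too low relative to the separated molecules. 7.6 kcal/mol at B3LYP/def2-SVP, 6.4 kcal/mol at B3LYP-D3(BJ)/def2-SVP: this step's barrier moves by -1.2 kcal/mol between the two. The 308 steps of its class computed alike show -2.1 kcal/mol in the median for that change, eight of ten between -3.2 kcal/mol and -1.3 kcal/mol: this step lies over the upper end of that span. For a next step of this class computed alike: add the class's median to the barrier at B3LYP/def2-SVP and allow for 1.1 kcal/mol: in eight of ten or more of these steps the sum lay that near the barrier at B3LYP-D3(BJ)/def2-SVP. For this step too the sum came within the allowance: 5.5 kcal/mol, 0.9 kcal/mol from its barrier at B3LYP-D3(BJ)/def2-SVP; that allowance is the span's longer side: a step can lie beyond the nearer end of the span and within the allowance; without the median added the miss is 1.2 kcal/mol; this step is itself among the 308 steps counted.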